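Look at what sits on the reacting atoms in this drawing: `[CH:2]#[N+:7][O-:3].COC(=O)[C:4]#[C:9]c1ccccc1>>COC(=O)[c:4]1[cH:2][n:7][o:3][c:9]1-c1ccccc1`. C2 carries one hydrogen, C4 a methyl ester group and C9 a phenyl ring. As drawn, from left to right, this step is a 1,3-dipolar cycloaddition of a nitrile oxide to an alkyne.

What is each molecule? The partner on the left, `[CH:2]#[N+:7][O-:3]`, is a chain of three atoms, C2, N7 and O3. C2 is joined to N7 by a triple bond, and N7 to O3 by a single bond. N7 carries a formal positive charge, O3 a formal negative charge, and the hydrogen on C2 is the one substituent of the whole molecule.

The partner on the right, `COC(=O)[C:4]#[C:9]c1ccccc1`, has its triple bond between C4 and C9. Its two ends carry different groups: the carbonyl carbon of the ester is attached to C4, and a carbon of the phenyl ring is attached to C9.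

Which end meets which? Read the labels: C2 bonds to C4, and O3 bonds to C9. Those are the two bonds that form, C2-C4 and O3-C9, and they join the two ends of one chain to the two ends of one triple bond. At the saddle point, the reacting atoms C2, N7, O3, C9 and C4 form a ring of five atoms.

What happens to the two triple bonds? Write the product with alternating single and double bonds: C2-N7 drops to a double bond, and C4-C9 drops to a double bond. N7-O3 is drawn single on both sides.

New in the product is a ring that closes through C2-C4 and O3-C9, with no formal charge on N7 or O3. In that ring C2 bears the hydrogen, C4 the ester group and C9 the phenyl ring, while O3 now links N7 to C9.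

B3LYP-D3(BJ)/def2-SVP for energies, geometries and harmonic frequencies alike, ideal gases at 298.15 K and 1 atm each; in this class two molecules meet at the saddle point, and barriers count from the separated molecules. A Gibbs free energy of activation adds to the electronic barrier the changes in zero-point energy, thermal enthalpy and, times minus the temperature, entropy. 8.0 kcal/mol in electronic energy, 19.8 kcal/mol in free energy: a correction of +11.8 kcal/mol. By itself the entropy term is +11.6 kcal/mol: two molecules that moved freely are one unit at the saddle point, and that motion is now vibration. Four in five of 118 counted reactions of the class show a correction from +11.8 kcal/mol to +15.2 kcal/mol, median +13.4 kcal/mol; here it lies at the lower end of that range. Adding 13.4 kcal/mol to the electronic barrier of each of these reactions gave the one in free energy to within 1.8 kcal/mol in at least four cases in five: the margin to keep. This reaction's own sum, 21.4 kcal/mol, misses the computed 19.8 kcal/mol by 1.6 kcal/mol: inside the margin.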